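Bonds to make and break, by atom label, come from `C[CH2:9][CH:1]=O.C[CH:4](N)O>>C[C:4](N)(O)[CH:1]=O.C[CH3:9]`: C4-C1 and H4-C9 form, C4-H4 and C9-C1 break. The steps classed with this one are steps that start from two molecules, taken from a public data set and computed anew; they share one pattern of bonds with it: a carbon-carbon bond forms, a carbon-hydrogen bond forms, a carbon-carbon bond breaks and a carbon-hydrogen bond breaks. In the steps of one class the same bonds change and the same ones share an atom; the members have at most 10 non-hydrogen atoms. All four are single bonds as drawn, and C4 and C1 start in separate molecules, as do H4 and C9. `C[CH2:9][CH:1]=O` is propanal, an aldehyde of three carbons: C1 is the aldehyde carbon, bearing the doubly bonded oxygen and a hydrogen, and C9 is the methylene carbon bonded to it, with two hydrogens and the methyl group. `C[CH:4](N)O` is an amino alcohol on two carbons: C4 carries a methyl group, an amino group, a hydroxyl group and H4, its one hydrogen. No formal charge appears on any of the four species, and none of them holds a ring. New in `C[C:4](N)(O)[CH:1]=O` is C4-C1: C4 now bears the aldehyde carbon in the place of H4, beside its methyl, amino and hydroxyl groups. The other product, `C[CH3:9]`, is ethane, where C9 now bears the former H4 as the third of its hydrogens. At the saddle point the reacting atoms C4, H4, C9 and C1 form a ring of four atoms. Counted from the separated molecules: electronic energies, gas phase, geometries from B3LYP-D3(BJ)/def2-SVP throughout. The barrier of this step: 72.5 kcal/mol at B3LYP-D3(BJ)/def2-SVP; 79.3 kcal/mol at ωB97M-V/def2-TZVP; the move, +6.8 kcal/mol. Its class, 86 steps computed alike, has a median of +5.7 kcal/mol for that change, with eight of ten from +4.0 kcal/mol to +8.3 kcal/mol: this step lies inside that span. The barrier at ωB97M-V/def2-TZVP of a next step computed alike is estimated by its barrier at B3LYP-D3(BJ)/def2-SVP with the class's median added, give or take 2.6 kcal/mol: it held in eight of ten or more of these steps. This step's own two misses: 6.8 kcal/mol with nothing added, 1.1 kcal/mol with the median added (78.2 kcal/mol against 79.3 kcal/mol); the second is within the allowance. This step is one of the 86 steps counted.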